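`Fc1ccccc1[C:9]([CH:2]=[C:8]=[O:1])=[O:6].C1C[C:7](=[O:4])C1`

Start with what sits around the reacting atoms. On the left-hand molecule the ketone carbon C9 carries O6 and a fluorophenyl ring. C9 is joined to C2, which bears one hydrogen, and C2 is joined to the ketene carbon C8, which ends in O1. The partner is cyclobutanone, whose carbonyl carbon C7 sits in the four-membered ring and carries O4. As drawn, the reaction is `Fc1ccccc1[C:9]([CH:2]=[C:8]=[O:1])=[O:6].C1C[C:7](=[O:4])C1>>Fc1ccccc1[C:9]1=[CH:2][C:8](=[O:1])[O:4][C:7]2(CCC2)[O:6]1`.

The step drawn here, read from left to right, is a [4+2] cycloaddition of an alpha-oxoketene with a carbonyl compound to a 1,3-dioxin-4-one.

Two bonds form, O6-C7 and C8-O4. In the drawing, C9-C2 rises to a double bond, while O6-C9, C2-C8 and C7-O4 each drop to a single bond.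

A chemist with only these drawings has to guess how the two new bonds share the work. The forecaster reasoned that C8 should be strongly electrophilic and that O4 should attack it easily through its lone pairs. O6 was thought to be a weak nucleophile toward C7. So C8-O4 should change before O6-C7. The forecaster pictured a path in two stages around one transition state. It expected that transition state to sit centrally on the path. The forecaster thought that the electrophilic ketone carbon C7 would ease the barrier.

Now to the calculation. Here energies are given in electronic energy at B3LYP-D3(BJ)/def2-SVP in the gas phase, unless something else is named, and a barrier is counted from the complex of the two partners. Also, the charges are IAO charges and the bond orders are of Wiberg's kind, in the IAO basis.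

Take the two new bonds, O6-C7 and C8-O4: 2% into the stretch of the path in which the bonds change, the electronic energy at B3LYP-D3(BJ)/def2-SVP in the gas phase stands at 5.6 kcal/mol above the complex of the two partners; O6-C7 is 2.51 Å long (bond order 0.03), C8-O4 is 2.37 Å long (0.08).

Where does the transition state lie? The transition state comes at 43% of the stretch of the path in which the bonds change.

The climb comes out as a 7.4 kcal/mol barrier in electronic energy above the complex of the two partners at B3LYP-D3(BJ)/def2-SVP in the gas phase. Beside it stands a 10.7 kcal/mol barrier in electronic energy above the complex of the two partners at ωB97M-V/def2-TZVP//B3LYP-D3(BJ)/def2-SVP in the gas phase. On the height, the blind forecast of 16.0 kcal/mol for the barrier in electronic energy above the complex of the two partners at B3LYP-D3(BJ)/def2-SVP in the gas phase was 8.6 kcal/mol too high.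

The blind forecast that the transition state would be central does not hold: judged by how far the bond changes have come, the transition state is early.

Do O6-C7 and C8-O4 change together or one after the other? The forecast that C8-O4 would change before O6-C7 along the path has the numbers leaning in its favour: they put C8-O4 ahead, though not by enough on every measure for a firm call. Each bond has its own mark on the path: O6-C7 reaches half of its change at 70% of the stretch of the path in which the bonds change, and C8-O4 reaches half of its change at 57% of that stretch.

As for the shape of the path, the blind forecast that the path would run in two stages does not hold: along the path the bonds change in one stage.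

Look once more at O6-C7 and C8-O4: 99% into the stretch of the path in which the bonds change, the electronic energy at B3LYP-D3(BJ)/def2-SVP in the gas phase stands at 15.1 kcal/mol below the complex of the two partners; O6-C7 is 1.48 Å long (bond order 0.86), C8-O4 is 1.40 Å long (0.93).

At 99% of that stretch the path is not yet at its end: the energy there lies 5.8 kcal/mol above the minimum at the product end of the path.

The calculation finds a reaction energy in electronic energy between the minima at the two ends of the path at B3LYP-D3(BJ)/def2-SVP in the gas phase that comes to -20.9 kcal/mol.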